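`CO/[CH:6]=[CH:5]/[CH:2]=[CH:8]/C.C[CH:7]=[O:3]`

Each diene has four chain carbons in a row, C8, C2, C5 and C6, with a methyl group on C8 and one further group on C6. In the methoxy member that group is methoxy, `C/[CH:8]=[CH:2]/[CH:5]=[CH:6]/OC`; in the chloro member it is chlorine, `C/[CH:8]=[CH:2]/[CH:5]=[CH:6]/Cl`. The partner is the same aldehyde in both, `C[CH:7]=[O:3]`. C8-C7 forms and C6-O3 forms, and a six-membered ring with one oxygen closes, `CO[C@@H:6]1[CH:5]=[CH:2][C@H:8](C)[C@@H:7](C)[O:3]1` on the methoxy side and `C[C@H:8]1[CH:2]=[CH:5][C@@H:6](Cl)[O:3][C@@H:7]1C` on the chloro side. The group that was changed stands directly on C6, an atom that takes one of the two new bonds.

What should such a change do to the barrier? The forecaster reasoned that the aldehyde would be the electron-poor partner. It reasoned that the barrier would depend on how electron-rich the diene would be and on how well C6 could carry partial positive character. The forecaster argued that methoxy would donate its lone pairs into the conjugated system and would stabilize that positive character. It thought that chlorine would withdraw inductively and would be only a weak pi donor, and that the chloro diene would be a poorer nucleophile. The forecaster concluded that the methoxy member would have the lower barrier, and that the gap between the two would be clear.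

The level is ωB97M-V/def2-TZVP//B3LYP-D3(BJ)/def2-SVP in the gas phase and the energies are given in electronic energy, unless something else is named; a barrier is counted from the separated molecules. Each member's transition state is the exo one; the endo paths are not compared here. The blind forecast that the methoxy member would have the lower barrier holds: the barrier in electronic energy above the separated molecules at ωB97M-V/def2-TZVP//B3LYP-D3(BJ)/def2-SVP in the gas phase for the methoxy member, 23.2 kcal/mol, is lower than that for the chloro member, 28.5 kcal/mol. On the size of the difference, the blind forecast of 7.0 kcal/mol for the gap by which the methoxy member would lie below the other, both barriers taken in electronic energy above the separated molecules at ωB97M-V/def2-TZVP//B3LYP-D3(BJ)/def2-SVP in the gas phase, came out 1.7 kcal/mol too large, which counts as a hit. With chlorine on C6 in place of methoxy, the calculation finds that the barrier in electronic energy above the separated molecules at ωB97M-V/def2-TZVP//B3LYP-D3(BJ)/def2-SVP in the gas phase of the chloro member lies 5.3 kcal/mol above that of the methoxy member.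

What happens at the two transition states? The charges are IAO charges and the bond orders are of Wiberg's kind, in the IAO basis, at B3LYP-D3(BJ)/def2-SVP. The new bonds are C6-O3, on the atom that bears the changed group, and C8-C7, at the other end of the diene. In the calculation, the two members are about the same in the share of its change in bond order that C8-C7 has made, the share of its change in bond order that C6-O3 has made, the charge on C8 and the charge on C7, all at the transition state. Along the path, the transition state is central in both members.

Where does the step end for each member? Computed for the two products, the reaction energy in electronic energy between the separate, relaxed molecules of the two sides at ωB97M-V/def2-TZVP//B3LYP-D3(BJ)/def2-SVP in the gas phase for the methoxy member, -29.5 kcal/mol, and that for the chloro member, -30.4 kcal/mol, are about the same.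

That leaves the two ends of C6-O3, the carbon with the changed group and the oxygen of the aldehyde. In the computed structures, at the carbon end, the charge on C6 at the transition state of the methoxy member, 0.21 e, is more positive than that at the transition state of the chloro member, 0.00 e. At the oxygen end, the charge on O3 at the transition state of the chloro member, -0.44 e, is more positive than that at the transition state of the methoxy member, -0.49 e.

Does the charge on O3 go along with the barrier here?

In this pair the lower barrier in electronic energy above the separated molecules at ωB97M-V/def2-TZVP//B3LYP-D3(BJ)/def2-SVP in the gas phase goes with the more negative charge on O3 at the transition state.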